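The bonds to be made and broken stand in `CC[CH2:5][C:4][N:7](C)C>>CC/[CH:5]=[CH:4]\[N:7](C)C`: H5-C4 is made and H5-C5 is broken. As drawn, from left to right, this step is a 1,2-shift of hydrogen in a singlet carbene. The reactant is an aminocarbene, and C4 is its carbene carbon: it has two neighbours, C5 and N7, and carries no hydrogen. N7 bears two methyl groups. C5 is a methylene carbon that bears an ethyl group, H5 and one further hydrogen. The product is an enamine and an isomer of the reactant. In it, C4 carries the former H5, N7 and C5, while C5 carries the ethyl group and one hydrogen. C5-C4 rises to a double bond. As drawn, the ethyl group on C5 and the dimethylamino group on C4 stand cis across that double bond. Reaction energies are differences between the reactant and the product, each at its lowest located minimum; both levels are run on one set of geometries, from B3LYP-D3(BJ)/def2-SVP; electronic energies in the gas phase are used throughout. At M06-2X/def2-TZVP this step's reaction energy is -28.5 kcal/mol; at ωB97M-V/def2-TZVP it is -26.5 kcal/mol, a shift of +2.0 kcal/mol. In this class, with 117 steps counted, the median shift is +2.5 kcal/mol, with eight of ten between +1.8 kcal/mol and +3.1 kcal/mol; among those counted, this step lies inside that span. On a further step of the class, add 2.5 kcal/mol to the value at M06-2X/def2-TZVP, and the result estimates that step's reaction energy at ωB97M-V/def2-TZVP, allowing 0.7 kcal/mol, as far as that span reaches from the median; it is the shift's spread that the margin measures: how near either level comes to the true value is another matter. This step by the rule: -28.5 kcal/mol plus 2.5 kcal/mol comes to -26.0 kcal/mol; the value computed at ωB97M-V/def2-TZVP is -26.5 kcal/mol; the two values lie 0.5 kcal/mol apart, inside the margin.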